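Note to self, groups straight off the drawing of `N#C[C:1]1=[C:9](c2ccc(Br)cc2)[C@H:8]2O[C@@H:6]1[CH:4]=[CH:7]2>>N#C[c:1]1[c:9](-c2ccc(Br)cc2)[cH:8]o[cH:6]1.[CH:7]#[CH:4]`: C1 carries the cyano group, C9 carries the para-bromophenyl group, and those two carbons share the drawn double bond of the reactant. As drawn, from left to right, this step is a retro-Diels-Alder loss of an alkyne from a 7-oxanorbornadiene to a furan. The reactant is `N#CC1=C(c2ccc(Br)cc2)[C@@H]2C=C[C@H]1O2`, the furan is `N#Cc1cocc1-c1ccc(Br)cc1`, and the alkyne is `C#C`.

Next to those two carbons stand the bridgeheads: C8 is bonded to C9, and C6 is bonded to C1. Each bridgehead holds one hydrogen and one bond to the bridging oxygen, which links C8 to C6. The third link between the bridgeheads is the two-carbon unit of C7 and C4, joined by a drawn double bond, with C7 bonded to C8 and C4 bonded to C6. C7 and C4 each carry one hydrogen and no other group. The aryl group therefore sits next to C8 and the cyano group next to C6, while C7 and C4 have neither on them.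

Counting rings in the drawing: C1, C9, C8, C7, C4 and C6 make a six-membered carbon ring, and the oxygen bridge divides it into two five-membered rings, one through C1 and C9, the other through C7 and C4.

Now the bonds. Two bonds break: C8-C7 and C6-C4. Both join a bridgehead to the two-carbon unit, so the whole unit leaves as the alkyne. No bond forms between atoms that are apart in the reactant. The rest is a change of order in bonds that stay. With the furan written in alternating single and double bonds, C8-C9 rises to a double bond, C1-C6 rises to a double bond, and C9-C1 drops to a single bond. C4-C7 goes from the drawn double bond to the triple bond of the alkyne. The furan ring holds C1, C9, C8, the oxygen and C6, and both carbon-oxygen bonds stay in place. The cyano and bromophenyl groups stay on C1 and C9.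

What I want from the path: where between these structures does the saddle point lie, going by C8-C7 and C6-C4?

Counted from the minimum at the reactant end of the path, the energies are electronic, at B3LYP-D3(BJ)/def2-SVP in the gas phase; how far a bond has come is measured by the share made of its change in Wiberg bond order from end to end of the path. 39.8 kcal/mol up to the saddle point, +13.7 kcal/mol from end to end of the path. The saddle point in numbers: C8-C7 2.19 Å (bond order 0.37) and C6-C4 2.15 Å (bond order 0.39). On the mean the two breaking bonds have come 61% of their way at the saddle point; the 90 steps of its class computed alike show a median of 60%, eight of ten between 59% and 62%: this step lies at the upper edge of that span, within a point of its end. Up to a reaction energy of +11.2 kcal/mol, their median, these steps make up the less uphill half, with saddle points at a median of 60%; the other half at 61%: within a point of each other: in this class the two halves do not part; this step is of the more uphill half. Three classes computed alike, in the order of their median reaction energies, each with that median and with the median of how far the bonds have come at its saddle points: 46 steps of the kind a 1,3-dipolar cycloaddition of a nitrile ylide to an alkyne: -91.5 kcal/mol, 16%; 90 steps of the kind a Wolff rearrangement: -23.2 kcal/mol, 40%; this step's own class, 90 steps: +11.2 kcal/mol, 60%. Eight of ten or more of the steps of this step's class keep within 2 points of its median; allow for as much on a next step of the class. At the more reliable ωB97M-V/def2-TZVP the median reaction energy for the Wolff rearrangement would be about -33 kcal/mol in place of -23.2 kcal/mol.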